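I start with the drawing and nothing else: `c1ccc(O[C:3]([CH:7]=[C:5]=[O:6])=[O:8])cc1.[CH:10]#[CH:9]>>c1ccc(O[c:3]2[cH:7][c:5](=[O:6])[cH:9][cH:10][o:8]2)cc1`. C3 carries the phenoxy oxygen and a double bond to O8. Next to it sits C7, a carbon with one hydrogen. C7 is double-bonded to C5, and C5 is double-bonded to O6, so that end of the molecule is a ketene. The other molecule is acetylene, C9 and C10, with one hydrogen on each carbon and no other group.

Now the bonds. O8-C10 forms. C5-C9 forms. That makes two new bonds, one at each end of the chain O8, C3, C7, C5. C3-C7 rises to a double bond, while O8-C3 and C7-C5 each drop to a single bond and C9-C10 drops from a triple to a double bond. The product has a six-membered ring, and the phenoxy group stays on it.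

As drawn, from left to right, this step is a [4+2] cycloaddition of an alpha-oxoketene with an alkyne to a 4H-pyran-4-one.

What would one expect from these structures? The forecaster reasoned that acetylene is an unactivated partner with a poor match to the chain. It thought that this mismatch would push the barrier up. The reactive carbon C5 should pull the other way, and the shape of the chain should cost little distortion. The phenoxy group was thought to help a little by making O8 more nucleophilic. The forecaster reasoned that a ketene and a triple bond are both high-energy systems. It expected a conjugated ring and two new bonds to replace them. The forecaster concluded that the step would be strongly favourable.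

I commit to those questions in turn, the climb first. What follows is electronic energy at ωB97M-V/def2-TZVP on geometries from B3LYP-D3(BJ)/def2-SVP in the gas phase wherever nothing else is named, with each barrier counted from the separated molecules. For this step the calculation gives a barrier of 24.7 kcal/mol in electronic energy above the separated molecules at ωB97M-V/def2-TZVP//B3LYP-D3(BJ)/def2-SVP in the gas phase. The blind forecast of 24.0 kcal/mol for the barrier in electronic energy above the separated molecules at ωB97M-V/def2-TZVP//B3LYP-D3(BJ)/def2-SVP in the gas phase came out 0.7 kcal/mol too low, which counts as a hit.

I keep the geometries and change only the functional and the basis set. The barrier in electronic energy above the separated molecules in the gas phase, always with the saddle point and the minima on both sides as optimised at B3LYP-D3(BJ)/def2-SVP, comes to 16.9 kcal/mol at B3LYP-D3(BJ)/def2-SVP, 25.5 kcal/mol at M06-2X/6-311+G(d,p), 25.2 kcal/mol at ωB97X-D/def2-TZVP and 24.7 kcal/mol at ωB97M-V/def2-TZVP. I take two shifts against the geometry's own functional, one at a time. In electronic energy in the gas phase, the change from B3LYP-D3(BJ)/def2-SVP to M06-2X/6-311+G(d,p)//B3LYP-D3(BJ)/def2-SVP raises the barrier, counted from the separated molecules, by 8.6 kcal/mol. In electronic energy in the gas phase, the change from B3LYP-D3(BJ)/def2-SVP to ωB97X-D/def2-TZVP//B3LYP-D3(BJ)/def2-SVP raises the barrier, counted from the separated molecules, by 8.3 kcal/mol.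

The continuum models come last for the climb. I begin with two models of one solvent. Going from the gas phase to a conductor-like polarizable continuum model of acetonitrile at B3LYP-D3(BJ)/def2-SVP, in electronic energy, raises the barrier, counted from the separated molecules, by 2.4 kcal/mol. Going from the gas phase to the SMD (solvation model based on density) continuum model of acetonitrile at B3LYP-D3(BJ)/def2-SVP, in electronic energy, raises the barrier, counted from the separated molecules, by 1.8 kcal/mol. Then I try the same two models of a second solvent. Going from the gas phase to a conductor-like polarizable continuum model of toluene at B3LYP-D3(BJ)/def2-SVP, in electronic energy, raises the barrier, counted from the separated molecules, by 1.3 kcal/mol. Going from the gas phase to the SMD (solvation model based on density) continuum model of toluene at B3LYP-D3(BJ)/def2-SVP, in electronic energy, moves the barrier, counted from the separated molecules, by 0.8 kcal/mol, which counts as about the same.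

Now I go on to where the step leads. The path ends with a reaction energy in electronic energy between the minima at the two ends of the path at ωB97M-V/def2-TZVP//B3LYP-D3(BJ)/def2-SVP in the gas phase that comes to -41.3 kcal/mol. The same two ends carry a reaction energy in electronic energy between the minima at the two ends of the path at B3LYP-D3(BJ)/def2-SVP in the gas phase that comes to -46.4 kcal/mol. The separated molecules give a reaction energy in electronic energy between the separate, relaxed molecules of the two sides at ωB97M-V/def2-TZVP//B3LYP-D3(BJ)/def2-SVP in the gas phase that comes to -45.9 kcal/mol. The blind forecast of -52.0 kcal/mol for the reaction energy in electronic energy between the separate, relaxed molecules of the two sides at ωB97M-V/def2-TZVP//B3LYP-D3(BJ)/def2-SVP in the gas phase came out 6.1 kcal/mol too low.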